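One new bond has to be made in `[O-][N+:5]([O-])=[C:9](c1ccc(Br)cc1)c1ccc(Br)cc1.[CH2:4]=[O:8]>>O=[N+:5]([O-])[C:9](c1ccc(Br)cc1)(c1ccc(Br)cc1)[CH2:4][O-:8]`: C9-C4. No bond is drawn as broken outright. C9-N5 drops to a single bond, and C4-O8 drops to a single bond. As drawn, from left to right, this step is an addition of a nitronate to an aldehyde, the carbon-carbon step of the Henry reaction.

In the drawing, C9 carries two phenyl rings, each with a bromine opposite its point of attachment, and it is tied to N5, which bears two oxygens. C4 carries two hydrogens and O8. On the left, each of the two oxygens on N5 has a formal negative charge, beside the formal positive charge of N5. On the right, one of them is doubly bonded to N5, and a formal negative charge stands on O8. Two separate molecules enter and one anion results, with C9 bonded to four neighbours: N5, C4 and the two rings.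

The word barrier covers several numbers for one saddle point. What does the barrier come to in bare electronic energy? How far does it move when thermal terms enter, when the low modes and the standard state are treated differently, when the electronic method changes, and when the medium changes?

The level is ωB97M-V/def2-TZVP//B3LYP-D3(BJ)/ma-def2-SVP (with p functions on hydrogen) in a conductor-like polarizable continuum model of dimethyl sulfoxide, the energies are given in electronic energy and a barrier is counted from the separated molecules, unless something else is named; the geometries were optimised in that medium too. The starting number for the climb is a barrier that comes to 2.1 kcal/mol in electronic energy above the separated molecules at ωB97M-V/def2-TZVP//B3LYP-D3(BJ)/ma-def2-SVP (with p functions on hydrogen) in a conductor-like polarizable continuum model of dimethyl sulfoxide.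

Zero-point energy is the vibrational energy that a molecule keeps even in its lowest vibrational state. With this term included, the step has a barrier that comes to 4.4 kcal/mol in electronic energy with zero-point energy above the separated molecules at ωB97M-V/def2-TZVP//B3LYP-D3(BJ)/ma-def2-SVP (with p functions on hydrogen) in a conductor-like polarizable continuum model of dimethyl sulfoxide. The enthalpy figure is a barrier that comes to 3.4 kcal/mol in enthalpy above the separated molecules at ωB97M-V/def2-TZVP//B3LYP-D3(BJ)/ma-def2-SVP (with p functions on hydrogen) in a conductor-like polarizable continuum model of dimethyl sulfoxide.

With all vibrations harmonic, the step has a barrier that comes to 16.2 kcal/mol in free energy (harmonic, 1 atm) above the separated molecules at ωB97M-V/def2-TZVP//B3LYP-D3(BJ)/ma-def2-SVP (with p functions on hydrogen) in a conductor-like polarizable continuum model of dimethyl sulfoxide. As a shift, going from electronic energy to free energy (harmonic, 1 atm) at B3LYP-D3(BJ)/ma-def2-SVP (with p functions on hydrogen) in a conductor-like polarizable continuum model of dimethyl sulfoxide raises the barrier, counted from the separated molecules, by 14.1 kcal/mol. A separate treatment of the low modes gives a barrier that comes to 16.3 kcal/mol in free energy (low modes after Grimme, 1 atm) above the separated molecules at ωB97M-V/def2-TZVP//B3LYP-D3(BJ)/ma-def2-SVP (with p functions on hydrogen) in a conductor-like polarizable continuum model of dimethyl sulfoxide. The standard state is the remaining change in this series. With the same low-mode treatment, the calculation arrives at a barrier that comes to 14.4 kcal/mol in free energy (low modes after Grimme, 1 M) above the separated molecules at ωB97M-V/def2-TZVP//B3LYP-D3(BJ)/ma-def2-SVP (with p functions on hydrogen) in a conductor-like polarizable continuum model of dimethyl sulfoxide. The harmonic counterpart is a barrier that comes to 14.3 kcal/mol in free energy (harmonic, 1 M) above the separated molecules at ωB97M-V/def2-TZVP//B3LYP-D3(BJ)/ma-def2-SVP (with p functions on hydrogen) in a conductor-like polarizable continuum model of dimethyl sulfoxide.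

The structures now stay fixed while the electronic method changes. Across the methods, the barrier in electronic energy above the separated molecules in a conductor-like polarizable continuum model of dimethyl sulfoxide, always with the saddle point and the minima on both sides as optimised at B3LYP-D3(BJ)/ma-def2-SVP (with p functions on hydrogen), comes to 2.9 kcal/mol at B3LYP-D3(BJ)/ma-def2-SVP (with p functions on hydrogen), 4.2 kcal/mol at B3LYP-D3(BJ)/def2-TZVP, 2.9 kcal/mol at M06-2X/def2-TZVP, 3.8 kcal/mol at ωB97X-D/def2-TZVP and 2.1 kcal/mol at ωB97M-V/def2-TZVP.

The medium remains, with the gas phase as the point of comparison. The barrier, counted from the separated molecules, rises by 5.1 kcal/mol on the way from the gas phase into a conductor-like polarizable continuum model of dichloromethane, at B3LYP-D3(BJ)/ma-def2-SVP (with p functions on hydrogen), both on the geometries optimised in a conductor-like polarizable continuum model of dimethyl sulfoxide, in electronic energy. The barrier, counted from the separated molecules, rises by 6.0 kcal/mol on the way from the gas phase into a conductor-like polarizable continuum model of dimethyl sulfoxide, at B3LYP-D3(BJ)/ma-def2-SVP (with p functions on hydrogen), both on the geometries optimised in a conductor-like polarizable continuum model of dimethyl sulfoxide, in electronic energy. The barrier, counted from the separated molecules, rises by 6.1 kcal/mol on the way from the gas phase into a conductor-like polarizable continuum model of water, at B3LYP-D3(BJ)/ma-def2-SVP (with p functions on hydrogen), both on the geometries optimised in a conductor-like polarizable continuum model of dimethyl sulfoxide, in electronic energy.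

The step has a reaction energy that comes to 3.7 kcal/mol in electronic energy between the minima at the two ends of the path at ωB97M-V/def2-TZVP//B3LYP-D3(BJ)/ma-def2-SVP (with p functions on hydrogen) in a conductor-like polarizable continuum model of dimethyl sulfoxide. The path shows a reaction energy that comes to 7.0 kcal/mol in electronic energy between the minima at the two ends of the path at B3LYP-D3(BJ)/ma-def2-SVP (with p functions on hydrogen) in a conductor-like polarizable continuum model of dimethyl sulfoxide.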